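The bonds to be made and broken are named by the labels of `C[CH:8]([N:5]=[CH2:4])[CH3:6]>>C[CH:8]=[N+:5]=[CH-:4].[CH4:6]`. In this step, as in every member of its class, a carbon-hydrogen bond forms, a carbon-carbon bond breaks, a carbon-hydrogen bond breaks and a carbon-nitrogen single bond becomes a double bond; the members are steps that start from one molecule, all from two public data sets and recomputed here. In the steps of one class the same bonds change and the same ones share an atom; the members have at most 9 non-hydrogen atoms. The reactant is an imine with five non-hydrogen atoms. Its methylene end, C4, carries two hydrogens, H4 among them, and a double bond to N5. N5 has a single bond to C8 and bears no hydrogen. C8 carries one hydrogen and two methyl groups, and the carbon of one of these groups is labelled C6. Three bonds link C4 to C6, through N5 and C8. The hydrogen H4 and the carbon C6 that are to be joined stand on the two ends of this chain of atoms. C6-H4 forms, C4-H4 breaks and C8-C6 breaks, all in the same step, and C8-N5 rises to a double bond. One molecule gives two. C6 with its three hydrogens and H4 makes up methane, `C`. The other product, `[CH-:4]=[N+:5]=[CH:8]C`, has two double bonds at N5, which carries a formal positive charge; C4 now bears one hydrogen and a formal negative charge, and C8 bears one hydrogen and one methyl group. In this class one molecule passes through the saddle point; level, geometries and harmonic frequencies: B3LYP-D3(BJ)/def2-SVP; an ideal gas, 298.15 K, 1 atm; barriers count from the minimum at the reactant end of the path. Three terms lead from the electronic barrier to the free energy of activation: zero-point energy, thermal enthalpy, and minus the temperature times the entropy, each as a change. This step's barrier goes from 79.0 kcal/mol in electronic energy to 72.4 kcal/mol in free energy: by -6.6 kcal/mol. One molecule keeps its translation and nearly all its rotation: the entropy term alone comes to -1.1 kcal/mol. Counted over 38 of the class's steps, the correction has a median of -5.9 kcal/mol; the middle four fifths reach from -7.3 kcal/mol to -3.7 kcal/mol; the step told here lies inside that range. Taking 5.9 kcal/mol off the electronic barrier of each of these steps gave the one in free energy to within 2.2 kcal/mol in at least four cases in five: the margin to keep. For this step the median correction gives 73.1 kcal/mol, the computed barrier 72.4 kcal/mol: a gap of 0.7 kcal/mol, inside the margin.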